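`Fc1ccc([C:3]#[N+:5][O-:8])cc1.C/[CH:2]=[CH:7]/Br>>C[C@@H:2]1[C:3](c2ccc(F)cc2)=[N:5][O:8][C@H:7]1Br`

`Fc1ccc([C:3]#[N+:5][O-:8])cc1.C/[CH:2]=[CH:7]/C>>C[C@@H:2]1[C:3](c2ccc(F)cc2)=[N:5][O:8][C@H:7]1C`

One class holds both reactions shown: taken from left to right as drawn, either one is a 1,3-dipolar cycloaddition of a nitrile oxide to an alkene.

The bromo member and the methyl member have the same nitrile oxide on the left-hand side: a para-fluorophenyl ring on C3, a triple bond C3-N5, and O8 on N5, with a formal positive charge on N5 and a formal negative charge on O8. Beside it stands an alkene with the double bond C2-C7 and a methyl group on C2. The right-hand side of each reaction holds one neutral molecule with a ring of five atoms: C2, C3, N5, O8 and C7. Two bonds form, C3-C2 and O8-C7. C2-C7 drops to a single bond. C3-N5 is a double bond on the right-hand side, so the triple bond of the left-hand side is gone, and so are both formal charges. The one group that is changed stands on C7: a bromine atom in the bromo member, a methyl group in the methyl member. On the left-hand side this group sits on an alkene carbon, itself an atom whose bonds change. On the right-hand side it sits on the same atom, now a ring carbon bonded to O8 and C2.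

For both members the reaction energy is taken between the separate, relaxed molecules of the two sides, right-hand side less left-hand side; only the level changes; the reaction energies stay electronic and in the gas phase; lower means more negative or less positive, and a lower member is named only where the two differ by more than 1.0 kcal/mol; at neither level is a structure relaxed again: reactants and products stand as optimised at B3LYP-D3(BJ)/def2-SVP. At B3LYP-D3(BJ)/def2-SVP the reaction energy of the bromo member is -45.7 kcal/mol and that of the methyl member -44.3 kcal/mol; the difference comes to 1.4 kcal/mol, and the lower value belongs to the bromo member. For the reaction energy at ωB97M-V/def2-TZVP the calculation returns -52.4 kcal/mol for the bromo member and -51.1 kcal/mol for the methyl member; the two differ by 1.3 kcal/mol, with the bromo member the lower. The methyl member's reaction energy less the bromo member's equals the energy of an exchange on paper, in which the methyl member's reaction runs forwards and the bromo member's backwards. On going from B3LYP-D3(BJ)/def2-SVP to ωB97M-V/def2-TZVP the reaction energy of the bromo member shifts by -6.7 kcal/mol, the one of the methyl member by -6.8 kcal/mol; the difference between the two changes by 0.1 kcal/mol, from +1.4 kcal/mol to +1.3 kcal/mol. In this class, where 865 pairs of 961 reactions are counted, the median sizes are 7.1 kcal/mol for the shift of a reaction energy and 0.5 kcal/mol for the change of a difference; in eight pairs out of ten the change stays at 1.1 kcal/mol or less; for the 624 pairs that can be ranked at B3LYP-D3(BJ)/def2-SVP, the ranking at ωB97M-V/def2-TZVP is the same in 542, reversed in none and too close to call in 82; this pair was itself counted. If the pair is a new one of this class, the difference at B3LYP-D3(BJ)/def2-SVP is kept as the estimate at ωB97M-V/def2-TZVP, with 1.1 kcal/mol either way covering eight cases out of ten; the ranking is kept in 542 of 624 ranked pairs; for a single reaction energy the median shift is 7.1 kcal/mol, two times the difference's 0.5 kcal/mol or more; the 1.1 kcal/mol reflects how the differences scatter, not how accurate either level is. In this pair the difference changes by 0.1 kcal/mol, within the rule's 1.1 kcal/mol; the ranking is the same both times: the bromo member lies lower at B3LYP-D3(BJ)/def2-SVP and at ωB97M-V/def2-TZVP.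

How often such an estimate holds was counted on some computed cases of the class; for further cases it may hold less often.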